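Student: Which bonds change when this diazo compound meets this thiocarbonyl compound, and what can I carry over to a further step of the same class?

Tutor: Start with the groups at the reacting atoms, which the drawing shows: `COC(=O)[CH:6]=[N+:4]=[N-:8].COC[CH:3]=[S:5]>>COC[C@@H:3]1[N:8]=[N:4][C@@H:6](C(=O)OC)[S:5]1`. The step drawn here, read from left to right, is a 1,3-dipolar cycloaddition of a diazo compound to a thiocarbonyl group. On the diazo side, C6 carries one hydrogen and the methyl ester group, whose carbonyl carbon is bonded directly to C6. C6 is doubly bonded to N4, which bears a formal positive charge, and N8 at the end of the chain bears a formal negative charge. On the other side, C3 is the carbon of the thiocarbonyl group; it carries one hydrogen and a methoxymethyl group, and S5 is its doubly bonded partner. The product is a single molecule with a five-membered ring, running S5, C3, N8, N4, C6 and back to S5, with one double bond in it, between the two nitrogens. Two bonds form: C6-S5 joins the ester-bearing carbon to sulfur, and N8-C3 joins the end nitrogen to the thiocarbonyl carbon. C6-N4 drops to a single bond, and S5-C3 drops to a single bond. Neither nitrogen of the product bears a formal charge, and C3 and C6 are both drawn as stereocentres.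

Each reaction energy is taken between the separate, relaxed molecules of the two sides; all energies are electronic energies in the gas phase; the geometries come from B3LYP-D3(BJ)/def2-SVP and stay the same at both levels. At B3LYP/def2-SVP this step's reaction energy is -18.9 kcal/mol; at B3LYP-D3(BJ)/def2-SVP it is -26.0 kcal/mol, a shift of -7.1 kcal/mol. Among the 71 steps counted for this class, the median shift is -8.1 kcal/mol, with eight of ten between -9.5 kcal/mol and -6.2 kcal/mol; this step, one of those counted, lies inside that span. Given a further step of the class, take 8.1 kcal/mol off the value at B3LYP/def2-SVP, and the result estimates that step's reaction energy at B3LYP-D3(BJ)/def2-SVP, usually to within 1.9 kcal/mol, as far as that span reaches from the median; what the margin covers is the shift's spread among the counted steps, not the error of either level. This step by the rule: -18.9 kcal/mol less 8.1 kcal/mol comes to -27.0 kcal/mol; at B3LYP-D3(BJ)/def2-SVP the calculation gives -26.0 kcal/mol; the two values lie 1.0 kcal/mol apart, inside the margin.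

How often such an estimate holds was counted on some computed cases of the class; for further cases it may hold less often.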